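Begin with the bonds, and keep your eye on a single hydrogen as you read this step: `C[S@@+]([O-])C[C:1](c1cnccn1)=[O:5].[RuH2:4]<-1<-2(<-[C-]#[O+])<-[P](CC[NH:6]2CC[P]1(c1ccccc1)c1ccccc1)(c1ccccc1)c1ccccc1>>C[S@@+]([O-])C[C@H:1](c1cnccn1)[O-:5].[RuH+:4]<-1<-2(<-[P](CC[NH:6]2CC[P]1(c1ccccc1)c1ccccc1)(c1ccccc1)c1ccccc1)<-[C-]#[O+]`. In the drawing C1-H4 forms while Ru4-H4 breaks. The neural network potential OrbMol v2 yielded energies and structures. Now read the starting side with me. What sits on the metal? At the start Ru4 carries carbon monoxide and an amine pincer with two diphenylphosphino arms. Each phosphorus arm is tied to N6 by an ethylene bridge, and N6 is itself attached to Ru4 and carries its own hydrogen, H6. Besides H4, the metal carries a further hydride, and that one stays in place through the step. What does the other partner bring? It brings a ketone: C1 is bonded to O5, to a pyrazine ring, and to a methylene group that leads on to a methyl sulfoxide. On the far side of the step, C1 carries the former H4 and has become a stereocentre, O5 bears a negative charge, and the ruthenium centre bears a positive one. What happens here is the shift of a hydride from a pincer complex of ruthenium to a carbonyl group, as far as the ion pair. The drawing leaves some matters open, and you can put them as questions. Do the partners meet before the hydride moves? The two drawn molecules form a single complex at the start. Does H4 part from the metal completely? It is not drawn, but at the end H4 is still held by Ru4 as well. What becomes of H6? H6 stays on N6, and at the end it holds O5 in an ion pair, and its own move was not followed. What about the shape in the first minimum and in the second minimum? Bond lengths at the start and the end are left out, as too few were checked. Turn, then, to the moving hydride. At the transition state C1-H4 measures 1.63 Å, and Ru4-H4 is 1.77 Å in the transition structure. How straight is its path? The angle Ru4-H4-C1 measures 140° in the transition state. What happens to the carbonyl under attack? O5-C1 is 1.25 Å at the transition state. What of H6 and its new partner? At the saddle point N6-H6 comes to 1.03 Å, and O5···H6 is 1.93 Å in the transition structure. And the contact at H6? The angle N6-H6-O5 is 145° in the transition state. Does the amine stay on the metal? At the transition state Ru4-N6 reads 2.18 Å. Now for the energies. OrbMol v2 aims to copy ωB97M-V/def2-TZVPD, and a small network taught at this level on like steps corrected its electronic energies. Keep one thing in mind: zero-point energy is not part of the electronic energies, while a hydrogen moves in this step. The scale is gas-phase electronic energy, from the starting minimum. The hydride crosses a barrier of 5.4 kcal/mol. Just one starting conformer and arrangement of the partners was followed. The end lies 1.0 kcal/mol above the start. From there the ion pair faces a return barrier of 4.4 kcal/mol. The remaining steps of the cycle were left out.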